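The bonds to be made and those whose order goes down carry the atom labels of this reaction: `FC(F)(F)c1ccc([N:5]=[N+:9]=[N-:6])cc1.C[C:4]#[C:2]Br>>C[c:4]1[n:6][n:9][n:5](-c2ccc(C(F)(F)F)cc2)[c:2]1Br`. As drawn, from left to right, this step is a 1,3-dipolar cycloaddition of an azide to an alkyne. Two bonds form, N5-C2 and N6-C4, and each joins a nitrogen of the azide to a carbon of the alkyne. The azide `[N-:6]=[N+:9]=[N:5]c1ccc(C(F)(F)F)cc1` holds a chain of three nitrogen atoms: N5 carries the aryl ring, N9 stands in the middle with a formal positive charge, and N6 is the open end with a formal negative charge. The aryl ring is a benzene ring with a trifluoromethyl group para to N5, and none of its atoms bears a reacting label. The alkyne `C[C:4]#[C:2]Br` has its triple bond between C2 and C4; C2 carries a bromine atom, C4 a methyl group, and neither carbon bears hydrogen. N5, the nitrogen with the aryl ring, is paired with C2, the carbon with the bromine. N6, which carries nothing beyond its bond to N9, is paired with C4, the carbon with the methyl group. The remaining two changes lie in bonds present on both sides of the arrow: N9-N6 and C2-C4 each stay as bonds, and the order of each goes down. The product `C[c:4]1[n:6][n:9][n:5](-c2ccc(C(F)(F)F)cc2)[c:2]1Br` has a new five-membered ring of three nitrogen atoms and two carbon atoms, closed by N5-C2 and N6-C4; it carries no formal charges, N5 bears the aryl ring, C2 the bromine and C4 the methyl group, and N9 bears no substituent. Counted from the separated molecules: electronic energies, gas phase, geometries from B3LYP-D3(BJ)/def2-SVP throughout. Between M06-2X/def2-TZVP and ωB97M-V/def2-TZVP this step's barrier moves by -3.1 kcal/mol: from 24.5 kcal/mol to 21.4 kcal/mol. Among the 125 steps of its class computed alike the median move is -2.7 kcal/mol; between -3.2 kcal/mol and -2.3 kcal/mol lie eight of ten: this step lies inside that span. Add the class's median to a barrier at M06-2X/def2-TZVP: in eight of ten or more of these steps the sum lay within 0.5 kcal/mol of the barrier at ωB97M-V/def2-TZVP; on a next step of the class allow for as much. On this step itself 24.5 kcal/mol with the median added gives 21.8 kcal/mol, 0.4 kcal/mol from the 21.4 kcal/mol at ωB97M-V/def2-TZVP: within that allowance.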